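What does the open-chain reactant of this step become, and which bonds between its labelled atoms are new or altered on the product side? The reaction as drawn is `C/[C:8]([CH-:4][N+:5]#[C:2]c1ccc(Cl)cc1)=[N:6]\C1CC1>>C[c:8]1[cH:4][n:5][c:2](-c2ccc(Cl)cc2)[n:6]1C1CC1`. The step drawn here, read from left to right, is a ring closure of a C-imidoyl nitrile ylide to an imidazole.

C2, one end of the reacting chain, carries a para-chlorophenyl group, and N6, the other end, carries a cyclopropyl group. C8 bears a methyl group, and C4 bears one hydrogen and the formal negative charge. The formal positive charge stands on N5. The reactant is an open chain of five reacting atoms in the order C2, N5, C4, C8, N6, with a triple bond at the C2 end and a double bond at the N6 end. The product is an imidazole, a neutral five-membered ring holding two nitrogen atoms, with the para-chlorophenyl group on the carbon between them. One new bond appears on the product side: C2-N6 forms, joining the two ends of the chain. No bond of the reactant is lost outright. In a drawing of the ring with localised bonds, C2-N5 drops from a triple to a double bond, C8-N6 drops to a single bond, and C4-C8 rises to a double bond. N6 now stands in the ring with its cyclopropyl group as a third substituent, and the drawn product carries formal charges on neither C4 nor N5.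

Throughout this class one molecule becomes another; for both reaction energies the reactant side's energy is taken off the product side's: a difference between the reactant and the product, each at its lowest located minimum; everything here is at B3LYP-D3(BJ)/def2-SVP in the gas phase, the geometries and harmonic frequencies too; ideal gases, 1 atm for each species, 298.15 K: so the free energies are defined; the entropy term is the step's change of entropy times minus the temperature, and entropy that is lost gives that term a plus sign. This step has an electronic reaction energy of -58.0 kcal/mol; in free energy it stands at -52.1 kcal/mol: a correction of +5.9 kcal/mol. Zero-point energy and thermal enthalpy give +2.0 kcal/mol of the correction, the entropy term +3.9 kcal/mol. Taking every class together, over 17,607 computed steps in which one molecule becomes another, none larger than 26 non-hydrogen atoms, the median of the corrections is +0.1 kcal/mol and four in five fall between -1.6 kcal/mol and +3.1 kcal/mol; for a step whose class is not counted, that gives the rule by the count of molecules: the electronic reaction energy as it stands, margin 3.0 kcal/mol. In this one class 77 steps are counted: median correction +4.9 kcal/mol, four fifths of them between +3.8 kcal/mol and +5.8 kcal/mol; this step's own correction lies over that range. The reaction energy in free energy of a further step of this class is estimated as its electronic reaction energy plus 4.9 kcal/mol, the margin being 1.1 kcal/mol, that range's farthest reach from its median, which covers at least four in five of the counted steps; neither margin says how accurate a reaction energy is at this level: each measures the spread of the correction. Here the rule by the count of molecules leaves -58.0 kcal/mol as it stands, and the calculation gives -52.1 kcal/mol: a gap of 5.9 kcal/mol, outside that rule's margin of 3.0 kcal/mol. The class's rule yields -58.0 kcal/mol plus 4.9 kcal/mol, that is -53.1 kcal/mol, and leaves 1.0 kcal/mol to the computed -52.1 kcal/mol: inside the class's margin of 1.1 kcal/mol; on this step the class's rule is the closer of the two; a step beyond the end of the class's range that lies nearer the median can still lie inside the class's margin, which is that range's longer side.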